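In `CC(C)(C1CCC1)[CH:5]=[O+:7][BH3-:8]>>CC(C)(C1CCC1)[CH2:5][O:7][BH2:8]`, H8-C5 is the bond to be made and B8-H8 the bond to be broken. As drawn, from left to right, this step is a hydride shift from boron to carbon in the Lewis adduct of a borane and a carbonyl compound. The reactant is one neutral molecule in which boron B8 is bonded to oxygen O7, and O7 is doubly bonded to carbon C5. As drawn, it has a formal positive charge on O7 and a formal negative charge on B8. B8 carries three hydrogens, of which H8 is one; the other two stay on boron in the product, and no group other than hydrogen sits on B8. C5 carries one hydrogen of its own, which stays in place, and its remaining bond goes to a quaternary carbon. That neighbouring carbon bears two methyl groups and a cyclobutyl group, a saturated ring of four carbon atoms. This substituted part of the molecule is drawn alike on both sides of the arrow.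

Read across the arrow, H8 leaves B8 and ends on C5. Both of these atoms are bonded to O7, so H8 passes between the two neighbours of one oxygen atom. In the same step, C5-O7 drops to a single bond. C5 then holds two hydrogens, the former H8 and the one it already had, and has become a methylene group lying between O7 and the quaternary carbon. B8-O7 is drawn as a single bond on both sides. The formal charges are absent from the product: O7 is drawn neutral with two single bonds, one to C5 and one to B8, and B8 is drawn neutral with three bonds, two to hydrogen and one to O7. The atoms of the reactant are all present in the product, and the drawing shows no partner gained or lost, so the step is a shift within a single molecule. The chain of C5, O7 and B8 stays linked from one end of the step to the other, and the cyclobutyl group and the two methyl groups stand on the same quaternary carbon in both structures.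

At B3LYP-D3(BJ)/def2-SVP in the gas phase: electronic energies, counted from the minimum at the reactant end of the path; a bond's progress is the share made of its change in Wiberg bond order between the path's two ends. 15.6 kcal/mol is the barrier, -35.8 kcal/mol the reaction energy. The saddle point has H8-C5 at 2.09 Å (bond order 0.06) and B8-H8 at 1.24 Å (bond order 0.87). At the saddle point the two forming and breaking bonds have come 7% of their way on the mean; its class, 238 steps computed alike, has a median of 9%, with eight of ten from 5% to 13%: this step lies inside that span. These steps split at their median reaction energy, -37.7 kcal/mol: the more downhill half has its saddle points at a median of 11%, the other half at 8%: 3 points apart, the more downhill half the further along, but step by step the tie is weak (a correlation of -0.25 between reaction energy and progress; short of -0.50): in this class the two halves do not part clearly; this step is of the less downhill half. Its class beside two others computed alike, in the order of their median reaction energies; each gives that median and the median of how far the bonds have come at the saddle points: this step's class, 238 steps: -37.7 kcal/mol, 9%; a 6 pi electrocyclic ring closure, 176 steps: -22.7 kcal/mol, 40%; an addition of a carboxylic acid to a carbodiimide over a ring of six, giving the O-acylisourea, 47 steps: -5.9 kcal/mol, 48%. In this step's class the bonds have come within 4 points of the class's median in eight of ten or more of the steps: so much to allow for on a next step of the class.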